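I start at the reactant end of the path, with two separate molecules in front of me. The step as drawn is `FC(F)[C:1]#[N+:9][S-:3].C1C[C:6](=[O:2])C1>>FC(F)[C:1]1=[N:9][S:3][O:2][C:6]12CCC2`.

I read the left side. The nitrile sulfide carries a difluoromethyl group on C1. C1 is joined to N9 by a triple bond, and N9 is joined to S3. The other molecule has C6 as its carbonyl carbon, with O2 doubly bonded to it. That molecule is a ring. The ring has four carbons.

Now the right side. C1 has a new partner in C6. S3 has a new partner in O2. Two bonds form: C1-C6 and S3-O2. C6-O2 drops to a single bond. C1-N9 is drawn double on this side. N9 stays joined to S3, and O2 stays joined to C6. C1, N9, S3, O2 and C6 now make up one new ring. C6 is shared between that new ring and the old carbon ring, which stays whole. Neither fluorine is among the reacting atoms.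

As drawn, from left to right, this step is a 1,3-dipolar cycloaddition of a nitrile sulfide to a carbonyl group. This way round is one of two ways in which these two partners could add; calculation alone does not settle which way such partners take in an experiment.

Two things stay open for me: the place of the transition state and its height. I fix my terms now. For the energies, unless something else is named, barriers are counted from the complex of the two partners and given in electronic energy, in the gas phase, at B3LYP-D3(BJ)/def2-SVP. For the bonds, the bond orders are of Wiberg's kind, in the IAO basis and the charges are IAO charges. The path has a single stage.

Where does the transition state lie? 40% of the stretch of the path in which the bonds change lies before the transition state. I look there at C1-C6 and S3-O2. At 40% of the stretch of the path in which the bonds change, the electronic energy at B3LYP-D3(BJ)/def2-SVP in the gas phase is 17.8 kcal/mol above the complex of the two partners, with C1-C6 at 2.01 Å (bond order 0.41), S3-O2 at 2.48 Å (0.24).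

How high is the barrier? The calculation gives a barrier of 17.8 kcal/mol above the complex of the two partners, in electronic energy at B3LYP-D3(BJ)/def2-SVP in the gas phase. Beside it stands a barrier of 20.1 kcal/mol above the complex of the two partners, in electronic energy at ωB97M-V/def2-TZVP//B3LYP-D3(BJ)/def2-SVP in the gas phase.

Is the transition state early or late? At the transition state the two forming bonds stand, on average, at 35% of their change in bond order; under 40% counts as early and over 60% as late, so it is early; the per cent of the stretch measures something else, the place on the way.

Then I return to C1-C6 and S3-O2. At 74% of the stretch of the path in which the bonds change, the electronic energy at B3LYP-D3(BJ)/def2-SVP in the gas phase is 5.0 kcal/mol above the complex of the two partners, with C1-C6 at 1.59 Å (bond order 0.88), S3-O2 at 2.23 Å (0.61). The path goes on beyond the point at 74% of that stretch: the energy there is still 21.6 kcal/mol above the minimum at the product end of the path. In the calculation the step comes out with a reaction energy that comes to -16.6 kcal/mol between the minima at the two ends of the path, in electronic energy at B3LYP-D3(BJ)/def2-SVP in the gas phase. This step's reaction energy is better taken from ωB97M-V/def2-TZVP, which on the same geometries gives -30.3 kcal/mol.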